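`Fc1ccccc1[C:3]#[N+:4][S-:2].FC(F)(F)[C:8]#[CH:7]`

The question is how high the barrier of this step is, given that one saddle point can be quoted as several different numbers. In one reactant, a phenyl ring bearing fluorine on the carbon next to its point of attachment sits on C3. C3 is triply bonded to N4, which carries the positive formal charge, and N4 is bonded to S2, which carries the negative one. In the other reactant, a trifluoromethyl group sits on C8 of the triple bond, and the far alkyne carbon, C7, bears a hydrogen. The step as drawn is `Fc1ccccc1[C:3]#[N+:4][S-:2].FC(F)(F)[C:8]#[CH:7]>>Fc1ccccc1-[c:3]1[n:4][s:2][cH:7][c:8]1C(F)(F)F`. Two bonds form, C3-C8 and S2-C7. The product as drawn holds a five-membered ring.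

The step drawn here, read from left to right, is a 1,3-dipolar cycloaddition of a nitrile sulfide to an alkyne.

How high does the saddle point stand above the separated molecules? Does that number change when the kind of energy changes? And where does the step lead?

Unless something else is named, an energy here is an electronic energy at ωB97M-V/def2-TZVP on geometries from B3LYP-D3(BJ)/def2-SVP in the gas phase, and a barrier is counted from the separated molecules. The calculation finds a barrier of 6.3 kcal/mol in electronic energy above the separated molecules at ωB97M-V/def2-TZVP//B3LYP-D3(BJ)/def2-SVP in the gas phase. With the zero-point energy included, the climb comes out as a barrier of 6.7 kcal/mol in electronic energy with zero-point energy above the separated molecules at ωB97M-V/def2-TZVP//B3LYP-D3(BJ)/def2-SVP in the gas phase. Enthalpy is the next kind, with a barrier of 6.6 kcal/mol in enthalpy above the separated molecules at ωB97M-V/def2-TZVP//B3LYP-D3(BJ)/def2-SVP in the gas phase.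

The free energy of activation is the difference in free energy between the saddle point and the separated reactants, each taken in the chosen standard state. In its plain harmonic form, the calculation puts this quantity at a barrier of 18.8 kcal/mol in free energy (harmonic, 1 atm) above the separated molecules at ωB97M-V/def2-TZVP//B3LYP-D3(BJ)/def2-SVP in the gas phase. A separate treatment of the low modes yields a barrier of 19.9 kcal/mol in free energy (low modes after Grimme, 1 atm) above the separated molecules at ωB97M-V/def2-TZVP//B3LYP-D3(BJ)/def2-SVP in the gas phase. The standard state is the remaining choice. The harmonic form with the other standard state comes to a barrier of 16.9 kcal/mol in free energy (harmonic, 1 M) above the separated molecules at ωB97M-V/def2-TZVP//B3LYP-D3(BJ)/def2-SVP in the gas phase. The low-mode form with that same standard state comes to a barrier of 18.0 kcal/mol in free energy (low modes after Grimme, 1 M) above the separated molecules at ωB97M-V/def2-TZVP//B3LYP-D3(BJ)/def2-SVP in the gas phase.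

The step ends with a -84.1 kcal/mol reaction energy in electronic energy between the minima at the two ends of the path at ωB97M-V/def2-TZVP//B3LYP-D3(BJ)/def2-SVP in the gas phase. The calculation also shows a -74.5 kcal/mol reaction energy in electronic energy between the minima at the two ends of the path at B3LYP-D3(BJ)/def2-SVP in the gas phase.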